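`Cl[C:9]#[N+:3][O-:5].FC(F)(F)Oc1ccc([C:2]#[N:8])cc1`

If one saddle point can be quoted with several barriers, which number do you mean when you say "the barrier" of this step?

Look at the ring of five atoms in which the bonds change: C9, N3, O5, C2 and N8. The step as drawn is `Cl[C:9]#[N+:3][O-:5].FC(F)(F)Oc1ccc([C:2]#[N:8])cc1>>FC(F)(F)Oc1ccc(-[c:2]2[o:5][n:3][c:9](Cl)[n:8]2)cc1`. On the left stand two molecules. In one, C9 carries the chlorine and is triply bonded to N3, N3 bears a positive formal charge, and O5 bears a negative one. In the other, C2 is triply bonded to N8 and is attached to a benzene ring, with the trifluoromethoxy group at the opposite ring position. As drawn, from left to right, this step is a 1,3-dipolar cycloaddition of a nitrile oxide to a nitrile. Two bonds form, C9-N8 and O5-C2. On the right the five atoms make one ring: walk round it and you meet C2, O5, N3, C9 and N8, with the chlorine on C9 and the benzene ring on C2.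

The drawings give us the atoms, and the energies remain open. How high is the saddle point? From which point do we count it? How much does the number move when the same geometries are handed to another method? Let us take these one at a time.

To start, we fix the convention: energies are given in electronic energy at ωB97M-V/def2-TZVP//B3LYP-D3(BJ)/def2-SVP in the gas phase, unless something else is named, and a barrier is counted from the separated molecules. On that count the calculation arrives at a barrier of 10.2 kcal/mol in electronic energy above the separated molecules at ωB97M-V/def2-TZVP//B3LYP-D3(BJ)/def2-SVP in the gas phase.

The two molecules also form a complex at the reactant end of the path, and that minimum is a second zero. The same saddle point then carries a barrier of 16.2 kcal/mol in electronic energy above the complex of the two partners at ωB97M-V/def2-TZVP//B3LYP-D3(BJ)/def2-SVP in the gas phase.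

Now turn to the method that produced the geometries. There the saddle point comes out with a barrier of 6.5 kcal/mol in electronic energy above the separated molecules at B3LYP-D3(BJ)/def2-SVP in the gas phase. How far apart do the two zeros lie in that case? Counted from the complex of the two partners the barrier in electronic energy at B3LYP-D3(BJ)/def2-SVP in the gas phase is 7.6 kcal/mol higher than counted from the separated molecules. One caution: in a basis of this size each partner borrows the other's basis functions once the two are close, which lowers the complex and the transition state by a few kcal/mol against the separated molecules (basis-set superposition).

Keep that remark with those numbers alone. Next, freeze the geometries and exchange only the method used for the energy. Side by side, the barrier in electronic energy above the separated molecules in the gas phase, always with the saddle point and the minima on both sides as optimised at B3LYP-D3(BJ)/def2-SVP, comes to 6.5 kcal/mol at B3LYP-D3(BJ)/def2-SVP, 9.5 kcal/mol at B3LYP/6-31G(d), 4.8 kcal/mol at B3LYP-D3(BJ)/6-31G(d), 13.4 kcal/mol at M06-2X/def2-TZVP and 10.2 kcal/mol at ωB97M-V/def2-TZVP. Read the entries one at a time against the method of the geometries. To begin, in electronic energy in the gas phase, the change from B3LYP-D3(BJ)/def2-SVP to B3LYP/6-31G(d)//B3LYP-D3(BJ)/def2-SVP raises the barrier, counted from the separated molecules, by 3.0 kcal/mol. Next, in electronic energy in the gas phase, the change from B3LYP-D3(BJ)/def2-SVP to B3LYP-D3(BJ)/6-31G(d)//B3LYP-D3(BJ)/def2-SVP lowers the barrier, counted from the separated molecules, by 1.7 kcal/mol. Then, in electronic energy in the gas phase, the change from B3LYP-D3(BJ)/def2-SVP to M06-2X/def2-TZVP//B3LYP-D3(BJ)/def2-SVP raises the barrier, counted from the separated molecules, by 6.9 kcal/mol.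

Where does the step lead? The path ends at the minimum that holds the new ring. One method gives a reaction energy of -58.5 kcal/mol in electronic energy between the minima at the two ends of the path at B3LYP-D3(BJ)/def2-SVP in the gas phase. The other gives a reaction energy of -64.5 kcal/mol in electronic energy between the minima at the two ends of the path at ωB97M-V/def2-TZVP//B3LYP-D3(BJ)/def2-SVP in the gas phase.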